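I start with what the forecaster could see: the two drawn molecules, the bonds that change, the method and the medium. It saw no energy, no length, no bond order. I want to know how far structures alone carried it.

I read the structures myself. Partner A is `[CH2:6]=[CH:7][C:3](=[CH2:9])C1CC1`, which bears C3, C6, C7 and C9, and partner B is `[CH2:1]=[C:5](Br)C=O`, which bears C1 and C5. Partner A has a cyclopropyl ring on C3 and two terminal methylene ends, C6 and C9. Partner B has a bromine and an aldehyde group on C5, and C1 is a bare methylene end. C6-C1 forms. C9-C5 forms. In the product C3-C7 is the double bond of a six-membered ring, and C6-C7, C3-C9 and C1-C5 have dropped from double to single bonds.

Now the forecast. The forecaster reasoned that the aldehyde group and the bromine pull electrons from the double bond of the one molecule. It thought the cyclopropyl group would push electrons into the other. The electronic match should then be good, and the forecaster expected a barrier below that of an unsubstituted pair. The forecaster argued that the ring positions of the cyclopropyl-bearing carbon and the quaternary carbon make a mismatched pairing, so it expected the barrier to go up again somewhat. For the two new bonds it expected unequal progress. The forecaster judged the unsubstituted methylene end to carry the greater orbital weight, so the bond there should be the shorter one at the saddle point. The forecaster pictured the carbon with bromine and aldehyde as the encumbered end, so its bond should stay long. With one bond substantially made and the other hardly begun, the forecaster concluded that the transition state would be central.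

I turn to the calculation, geometry first. The endo saddle point, with the aldehyde carbonyl s-cis to the reacting C1-C5 double bond, joins the reacting atoms in a ring of six. I take the methylene end of partner B, where the optimised structure has C6-C1 measuring 2.03 Å at the transition state. On this distance, the forecast of 2.15 Å for C6-C1 came out 0.12 Å too long, which counts as a hit. I move to the substituted end, and there I find C9-C5 measuring 2.65 Å. The forecast of 2.60 Å for C9-C5 came out 0.05 Å too short, which counts as a hit.

Next, the height. One convention before any energy: unless something else is named, an energy here is an electronic energy at ωB97M-V/def2-TZVP on geometries from B3LYP-D3(BJ)/def2-SVP in the gas phase, and a barrier is counted from the separated molecules. The climb comes out as a barrier in electronic energy above the separated molecules at ωB97M-V/def2-TZVP//B3LYP-D3(BJ)/def2-SVP in the gas phase that comes to 14.7 kcal/mol. As to the height, the blind forecast of 17.0 kcal/mol for the barrier in electronic energy above the separated molecules at ωB97M-V/def2-TZVP//B3LYP-D3(BJ)/def2-SVP in the gas phase came out 2.3 kcal/mol too high.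

The remaining question is where along the path the saddle point sits. A word on the measures: the bond orders are of Wiberg's kind, in the IAO basis and the charges are IAO charges, at B3LYP-D3(BJ)/def2-SVP. I go bond by bond: C6-C1 stands at 47% of its change in bond order at the transition state, and C9-C5 stands at 18% of its change in bond order. On average the two forming bonds stand at 32% of their change in bond order. For the character of the saddle point, the blind forecast that the transition state would be central does not hold: this is an early transition state.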